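Two dienes meet one dienophile here, and the drawn structures already show where the difference lies. The acetoxy member is `CC(=O)O/[CH:3]=[CH:2]/[CH:1]=[CH2:5].O=C[C:4](F)=[CH2:7]>>CC(=O)O[C@@H:3]1[CH:2]=[CH:1][CH2:5][C@:4](F)(C=O)[CH2:7]1`. The 2-furyl member starts from the diene `c1coc(/[CH:3]=[CH:2]/[CH:1]=[CH2:5])c1` and meets the dienophile `[CH2:7]=[C:4](F)C=O`. Both dienes are chains of four carbons, C3, C2, C1 and C5, with a methylene end at C5. The dienophile carries fluorine and a formyl group on C4, and C7 is its methylene end. C5-C4 and C3-C7 are the two bonds that form, closing a six-membered ring with its double bond at C1-C2. The varied group stands on C3, an atom that gains a bond. The acetoxy group joins C3 through oxygen, the 2-furyl group through a ring carbon.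

From the structures alone, the forecaster reasoned that the 2-furyl ring would lift the diene's highest occupied orbital and would spread the partial charge building at C3 into the ring. The acetoxy oxygen was expected to donate through its lone pair, but that donation should be weakened by its conjugation with the ester carbonyl. The forecaster concluded that the 2-furyl diene would have the lower barrier by a margin it named in advance.

Unless something else is named, barriers are counted from the separated molecules and given in electronic energy, in the gas phase, at ωB97M-V/def2-TZVP//B3LYP-D3(BJ)/def2-SVP. The blind forecast that the 2-furyl member would have the lower barrier does not hold: the barrier in electronic energy above the separated molecules at ωB97M-V/def2-TZVP//B3LYP-D3(BJ)/def2-SVP in the gas phase for the acetoxy member, 16.3 kcal/mol, is lower than that for the 2-furyl member, 18.0 kcal/mol. As to the size of the gap, the blind forecast of 2.0 kcal/mol for the gap by which the 2-furyl member would lie below the other, both barriers taken in electronic energy above the separated molecules at ωB97M-V/def2-TZVP//B3LYP-D3(BJ)/def2-SVP in the gas phase, came out 3.7 kcal/mol too large. Stated from one member to the other, the barrier in electronic energy above the separated molecules at ωB97M-V/def2-TZVP//B3LYP-D3(BJ)/def2-SVP in the gas phase of the 2-furyl member lies 1.7 kcal/mol above that of the acetoxy member.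

The two transition states come next, beginning at the carbon that carries the change. By bond order is meant the Wiberg bond order in the IAO basis, by charge the IAO charge, at B3LYP-D3(BJ)/def2-SVP. C3-C7 is the new bond at the varied carbon, and C5-C4 is the new bond at the other end of the diene. At the transition state of the acetoxy member, C3-C7 is further along than C5-C4. Across the pair, the two members are about the same in the share of its change in bond order that C5-C4 has made, the share of its change in bond order that C3-C7 has made, the charge on C5, the charge on C4 and the charge on C7, all at the transition state. Along the path, the transition state is early in both members. C3 itself comes next: the charge on C3 at the transition state of the 2-furyl member, -0.11 e, is more negative than that at the transition state of the acetoxy member, 0.08 e. Where the step ends, the reaction energy in electronic energy between the separate, relaxed molecules of the two sides at ωB97M-V/def2-TZVP//B3LYP-D3(BJ)/def2-SVP in the gas phase for the acetoxy member, -49.0 kcal/mol, is lower than that for the 2-furyl member, -44.6 kcal/mol. For comparison, the barrier in electronic energy above the separated molecules at B3LYP-D3(BJ)/def2-SVP in the gas phase for the 2-furyl member, 12.3 kcal/mol, is higher than that for the acetoxy member, 9.3 kcal/mol.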